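The question: which bonds change in `CC[N:8]=[N+:5]=[N-:9].COC(=O)C[C:3]#[C:1]C>>CC[n:8]1[n:5][n:9][c:3](CC(=O)OC)[c:1]1C`, how far have they come at the transition state, and how high is the barrier?

An ethyl group sits on N8, N9 is the bare end of the nitrogen chain, and N5 stands between them. A methyl group sits on C1, and a methylene carrying the ester group sits on C3. Both carbons of the triple bond therefore carry a substituent, and the methylene separates the ester group from the triple bond. Partner A is `CC[N:8]=[N+:5]=[N-:9]`, which bears N5, N8 and N9, and partner B is `C[C:1]#[C:3]CC(=O)OC`, which bears C1 and C3.

As drawn, from left to right, this step is a 1,3-dipolar cycloaddition of an azide to an alkyne.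

Two bonds have to form, N8-C1 and N9-C3. No bond has to break outright. The drawn product holds a ring of five atoms.

The forecaster reasoned that the ester group was not conjugated with the triple bond and that neither partner was strongly polarised. It expected a poor frontier orbital match and some added cost from the substituents on both alkyne carbons. The forecaster mistook terminal N9 for the nucleophilic end of the dipole, which in an azide is the substituted nitrogen, here N8, and so reasoned that N9 would attack the slightly electrophilic C3. N8 should lag, since its ethyl group and the methyl on C1 would hinder the approach. The forecaster concluded that N9-C3 would be the shorter forming bond and the further along, with N8-C1 the longer.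

What do the forming bonds measure at the saddle point? The optimised structure has 2.24 Å for N8-C1 and 2.19 Å for N9-C3 at the transition state. For the bond at C1, the forecast of 2.28 Å for N8-C1 turned out 0.04 Å too long, which counts as a hit. The forecast of 2.15 Å for N9-C3 turned out 0.04 Å too short, which counts as a hit.

How far has each bond come? Bond orders are Wiberg bond orders in the IAO basis and charges are IAO charges, at B3LYP-D3(BJ)/def2-SVP. In the calculation, the bond order of N8-C1 at the transition state, 0.25, and that of N9-C3, 0.28, are about the same. Regarding the balance between the two, the blind forecast that N9-C3 would be further along than N8-C1 at the transition state does not hold: at the transition state, N9-C3 and N8-C1 are about equally far along.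

Where does the saddle point lie between reactant and product? The two forming bonds have made 20% of their change in bond order on average at the transition state; the saddle point is early. Along the path the bonds change in one stage.

Now the energies. The setting, unless another is named: electronic energy, ωB97M-V/def2-TZVP//B3LYP-D3(BJ)/def2-SVP, the gas phase, with a barrier measured from the complex of the two partners.

How high is the climb? The calculation gives a 23.8 kcal/mol barrier at ωB97M-V/def2-TZVP//B3LYP-D3(BJ)/def2-SVP in the gas phase, in electronic energy, above the complex of the two partners. The blind forecast of 27.0 kcal/mol for the barrier in electronic energy above the complex of the two partners at ωB97M-V/def2-TZVP//B3LYP-D3(BJ)/def2-SVP in the gas phase turned out 3.2 kcal/mol too high.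

What does it cost to bend each partner into shape? The electronic distortion energy of partner B at B3LYP-D3(BJ)/def2-SVP in the gas phase, 9.4 kcal/mol, is smaller than that of partner A, 17.9 kcal/mol. The 17.9 kcal/mol of electronic energy to distort partner A, the 9.4 kcal/mol of electronic energy to distort partner B and the electronic interaction energy of -12.9 kcal/mol between them add up to the barrier of 14.4 kcal/mol in electronic energy above the separated molecules at B3LYP-D3(BJ)/def2-SVP in the gas phase.

Where does the step end? The path closes with a -72.1 kcal/mol reaction energy at ωB97M-V/def2-TZVP//B3LYP-D3(BJ)/def2-SVP in the gas phase, in electronic energy, between the minima at the two ends of the path.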